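The bonds that have to be made and broken carry their atom labels in the reaction as drawn: `C[CH2:9][C@H:6](CC=O)[N+:5](C)(C)[O-:7]>>C/[CH:9]=[CH:6]/CC=O.C[N:5](C)[OH:7]`. The step drawn here, read from left to right, is a Cope elimination.

Which bonds change? H9-C9 breaks, H9-O7 forms and C6-N5 breaks, with H9 passing from C9 to O7. C9-C6 rises to a double bond.

What does the reactant carry at these atoms? N5 bears a formal positive charge and two methyl groups, and it is bonded to C6 and to O7, which bears a formal negative charge. C6 is a stereocentre; besides N5 and C9 it holds one hydrogen and a methylene group leading to an aldehyde group. C9 holds H9, a second hydrogen and a methyl group.

What comes out? One product is an open-chain aldehyde with its double bond between C9 and C6, drawn trans, with a methyl group on C9 and a methylene group on C6. The other is a neutral hydroxylamine: N5 bears two methyl groups and O7, and O7 bears the former H9.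

Every barrier is taken from the reactant at its lowest located minimum; the geometries are those optimised in the gas phase, and a solvent model enters by single-point energies on them; every barrier here is an electronic energy at B3LYP-D3(BJ)/def2-SVP. The barrier of this step is 20.6 kcal/mol in the gas phase, 23.6 kcal/mol in a conductor-like polarizable continuum model of toluene, and the shift is +3.0 kcal/mol. Looking at all 73 counted steps of this class, the same change of medium shifts the barrier by +2.4 kcal/mol in the median, and by +1.4 kcal/mol to +3.0 kcal/mol in eight of ten; this step, itself counted, lies at the upper edge of that span. Where a further step of this class comes in, its barrier in the gas phase plus 2.4 kcal/mol stands for the one in the conductor-like model of toluene, in most cases within 1.0 kcal/mol, the farthest that the span runs from its median; the margin tells how well the one medium's barrier can stand in for the other's, nothing on the continuum model's accuracy. On the present step 20.6 kcal/mol plus 2.4 kcal/mol comes out at 23.0 kcal/mol, beside 23.6 kcal/mol computed in the conductor-like model of toluene; the gap, 0.6 kcal/mol, lies inside the margin; without the 2.4 kcal/mol of the rule the gap is 3.0 kcal/mol.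

How often such an estimate holds was counted on some computed cases of the class; for further cases it may hold less often.

On the same geometries the more reliable ωB97M-V/def2-TZVP gives this step a gas-phase barrier of 29.4 kcal/mol.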